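How high is the barrier for the loss of sulfur dioxide from `C[C:1]1=[C:5](c2cccc([N+](=O)[O-])c2)[CH2:9][S:6](=O)(=O)[CH2:8]1`, and how far does the number differ from level to level?

Two bonds have to break, C9-S6 and C8-S6, and these are the two bonds that hold the sulfur in the ring. The other changes lie in the carbon skeleton: C9-C5 rises to a double bond, C1-C8 rises to a double bond, and C5-C1 drops to a single bond. The reactant is a five-membered ring that runs C1, C5, C9, S6, C8 and back to C1, with a methyl group on C1 and the meta-nitrophenyl group on C5. The sulfur leaves with its two oxygens as `O=S=O`. What stays behind is the open diene `[CH2:8]=[C:1](C)[C:5](=[CH2:9])c1cccc([N+](=O)[O-])c1`, with C8 and C9 as its methylene ends.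

The structures alone leave two questions open: how much energy the passage over the saddle point costs, and what separates the two sides of the reaction. The saddle point and the minima on both sides were optimised at B3LYP-D3(BJ)/def2-SVP, and each other level below is a single point on those geometries. Unless something else is named, an energy here is an electronic energy at B3LYP-D3(BJ)/def2-SVP in the gas phase, and a barrier is counted from the reactant at its lowest located minimum.

What does the geometry's own level give? The calculation finds a barrier in electronic energy above the reactant at its lowest located minimum at B3LYP-D3(BJ)/def2-SVP in the gas phase that comes to 20.3 kcal/mol. For the two sides of the reaction, it has a 9.7 kcal/mol reaction energy in electronic energy between the separate, relaxed molecules of the two sides at B3LYP-D3(BJ)/def2-SVP in the gas phase.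

What does B3LYP/6-31G(d) give on those geometries? Its single points yield a barrier in electronic energy above the reactant at its lowest located minimum at B3LYP/6-31G(d)//B3LYP-D3(BJ)/def2-SVP in the gas phase that comes to 24.8 kcal/mol. They also yield a 7.0 kcal/mol reaction energy in electronic energy between the separate, relaxed molecules of the two sides at B3LYP/6-31G(d)//B3LYP-D3(BJ)/def2-SVP in the gas phase. In electronic energy in the gas phase, the change from B3LYP-D3(BJ)/def2-SVP to B3LYP/6-31G(d)//B3LYP-D3(BJ)/def2-SVP raises the barrier, counted from the reactant at its lowest located minimum, by 4.6 kcal/mol.

Three levels remain, taken one basis set after another. Where does the saddle point stand at ωB97X-D/def2-SVP? The computed answer is a barrier in electronic energy above the reactant at its lowest located minimum at ωB97X-D/def2-SVP//B3LYP-D3(BJ)/def2-SVP in the gas phase that comes to 28.9 kcal/mol. Beside it stands a 14.0 kcal/mol reaction energy in electronic energy between the separate, relaxed molecules of the two sides at ωB97X-D/def2-SVP//B3LYP-D3(BJ)/def2-SVP in the gas phase. In electronic energy in the gas phase, the change from B3LYP-D3(BJ)/def2-SVP to ωB97X-D/def2-SVP//B3LYP-D3(BJ)/def2-SVP raises the barrier, counted from the reactant at its lowest located minimum, by 8.6 kcal/mol.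

The next basis set brings a barrier in electronic energy above the reactant at its lowest located minimum at ωB97X-D/6-311+G(d,p)//B3LYP-D3(BJ)/def2-SVP in the gas phase that comes to 30.4 kcal/mol. Its single points also yield a 14.2 kcal/mol reaction energy in electronic energy between the separate, relaxed molecules of the two sides at ωB97X-D/6-311+G(d,p)//B3LYP-D3(BJ)/def2-SVP in the gas phase. In electronic energy in the gas phase, the change from B3LYP-D3(BJ)/def2-SVP to ωB97X-D/6-311+G(d,p)//B3LYP-D3(BJ)/def2-SVP raises the barrier, counted from the reactant at its lowest located minimum, by 10.1 kcal/mol.

What remains is the last basis set of the series. The calculation there has a barrier in electronic energy above the reactant at its lowest located minimum at ωB97X-D/def2-TZVP//B3LYP-D3(BJ)/def2-SVP in the gas phase that comes to 35.5 kcal/mol. Beside it stands a 19.3 kcal/mol reaction energy in electronic energy between the separate, relaxed molecules of the two sides at ωB97X-D/def2-TZVP//B3LYP-D3(BJ)/def2-SVP in the gas phase. In electronic energy in the gas phase, the change from B3LYP-D3(BJ)/def2-SVP to ωB97X-D/def2-TZVP//B3LYP-D3(BJ)/def2-SVP raises the barrier, counted from the reactant at its lowest located minimum, by 15.2 kcal/mol.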